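Let us start with the bonds, and you can follow them on the labelled reaction `COC[CH:5]=[CH2:1].C[C:7](=[O:10])[O:6][OH:3]>>COC[C@H:5]1[CH2:1][O:3]1.C[C:7]([OH:10])=[O:6]`. The alkene `COC[CH:5]=[CH2:1]` meets the peracid `C[C:7](=[O:10])[O:6][OH:3]`. Two bonds to oxygen O3 are new: C1-O3 forms and C5-O3 forms, and with C1 already joined to C5 a three-membered ring closes in the product `COC[C@H:5]1[CH2:1][O:3]1`. What does O3 have to give up? O3-H3 breaks and O3-O6 breaks. Where does the hydrogen go? H3-O10 forms, which leaves the acid `C[C:7](=[O:6])[OH:10]` behind. Within the carboxyl group the drawn bonds swap roles: O6-C7 rises to a double bond, C7-O10 drops to a single bond. In the alkene, C1-C5 drops to a single bond.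

That is a lot of traffic for one step. How high is the saddle point that all of this passes through? And when somebody quotes you "the barrier", which number do they mean? Before any energy you need a convention: the level is ωB97M-V/def2-TZVP//B3LYP-D3(BJ)/def2-SVP in the gas phase and the energies are given in electronic energy, unless something else is named; a barrier is counted from the separated molecules.

In that convention the calculation gives a barrier in electronic energy above the separated molecules at ωB97M-V/def2-TZVP//B3LYP-D3(BJ)/def2-SVP in the gas phase that comes to 23.7 kcal/mol. This is the bare starting figure of our walk.

Now go through the kinds of energy one by one. What does the zero-point energy do? Here going from electronic energy to electronic energy with zero-point energy at B3LYP-D3(BJ)/def2-SVP in the gas phase moves the barrier, counted from the separated molecules, by 0.0 kcal/mol, which counts as about the same. And the thermal terms of the enthalpy? You find that going from electronic energy to enthalpy at B3LYP-D3(BJ)/def2-SVP in the gas phase moves the barrier, counted from the separated molecules, by 0.1 kcal/mol, which counts as about the same.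

The free energy comes next, and two molecules become one saddle point here. According to the computed frequencies, going from electronic energy to free energy (harmonic, 1 atm) at B3LYP-D3(BJ)/def2-SVP in the gas phase raises the barrier, counted from the separated molecules, by 10.7 kcal/mol. The low modes can be treated in another way. With that treatment, going from electronic energy to free energy (low modes after Grimme, 1 atm) at B3LYP-D3(BJ)/def2-SVP in the gas phase raises the barrier, counted from the separated molecules, by 12.1 kcal/mol.

One choice remains, the standard state. The standard state of a free energy for dissolved species is a fixed concentration of one mole per litre for every species, in place of the fixed pressure used for a gas. With the harmonic treatment, going from electronic energy to free energy (harmonic, 1 M) at B3LYP-D3(BJ)/def2-SVP in the gas phase raises the barrier, counted from the separated molecules, by 8.8 kcal/mol. With the other treatment of the low modes, going from electronic energy to free energy (low modes after Grimme, 1 M) at B3LYP-D3(BJ)/def2-SVP in the gas phase raises the barrier, counted from the separated molecules, by 10.2 kcal/mol.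

Which free energy do you write beside the electronic figure we began with? In the harmonic treatment the same saddle point has a barrier in free energy (harmonic, 1 atm) above the separated molecules at ωB97M-V/def2-TZVP//B3LYP-D3(BJ)/def2-SVP in the gas phase that comes to 34.4 kcal/mol.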